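`CC(C)(CC#N)[c:5]1[n:7][s:3][c:9](=O)[o:1]1>>CC(C)(CC#N)[C:5]#[N+:7][S-:3].O=[C:9]=[O:1]`

`CC(=O)C(C)(C)[c:5]1[n:7][s:3][c:9](=O)[o:1]1>>CC(=O)C(C)(C)[C:5]#[N+:7][S-:3].O=[C:9]=[O:1]`

As drawn, from left to right, either reaction is a loss of carbon dioxide from a 1,3,4-oxathiazol-2-one to a nitrile sulfide.

The two structures differ in one group: the cyanomethyl member carries a methylene bearing a cyano group, and the acetyl member carries a carbonyl bearing a methyl group. Each reactant is built on a five-membered ring of two carbon atoms, one nitrogen, one sulfur and one oxygen. Going round the ring, O1 is bonded to C5, C5 to N7, N7 to S3, S3 to C9 and C9 back to O1, and a carbonyl oxygen stands on C9. Outside the ring, C5 bears a carbon with two methyl groups, and that carbon holds the varied group. The varied group is therefore on no reacting atom; it sits further off, on the carbon next to C5. In both reactions C5-O1 breaks and S3-C9 breaks, and the ring opens into two molecules. One product is carbon dioxide, made of C9, O1 and the carbonyl oxygen. The other is a nitrile sulfide, in which C5 is triply bonded to N7 and N7 is bonded to S3, with a positive formal charge on N7 and a negative one on S3. The varied group remains in this second product.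

The numbers compared are barriers at B3LYP-D3(BJ)/def2-SVP in the gas phase; a barrier means, for both members, the height above the reactant at its lowest located minimum; at 1.0 kcal/mol or less a gap counts as too close to call; both kinds of energy are computed on one set of geometries, optimised at B3LYP-D3(BJ)/def2-SVP, with the harmonic frequencies from there; the zero-point-corrected energy is the electronic energy plus the zero-point energy of the harmonic vibrations.

For the cyanomethyl member the barrier in electronic energy is 33.6 kcal/mol, for the acetyl member it is 32.1 kcal/mol; the acetyl member's is the lower by 1.5 kcal/mol.

The cyanomethyl member comes to a barrier of 31.6 kcal/mol in the zero-point-corrected energy, the acetyl member to one of 30.0 kcal/mol, a gap of 1.6 kcal/mol with the acetyl member as the lower.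

The change from electronic energy to the zero-point-corrected energy moves the cyanomethyl member's barrier by -2.0 kcal/mol and the acetyl member's by -2.1 kcal/mol; the gap between the two, counted as the acetyl member's barrier less the cyanomethyl member's, changes from -1.5 kcal/mol to -1.6 kcal/mol, by 0.1 kcal/mol.

Taking the counted pairs of the class together, 189 pairs of 157 reactions, the sizes of the moves have these medians: 2.1 kcal/mol for a barrier, 0.1 kcal/mol for a gap; for eight of ten gaps the move is 0.1 kcal/mol or less; where the gap is called in electronic energy, in 73 pairs, the order holds in the zero-point-corrected energy in 69, turns in none and is too close to call in 4; this pair is one of those counted.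

Turning to a further pair of the class, the estimate of the gap in the zero-point-corrected energy is the gap in electronic energy, to within 0.1 kcal/mol in eight cases of ten; a single barrier is another matter: its median move, 2.1 kcal/mol, is at least twice the gap's, 0.1 kcal/mol; these numbers are on the change of the kind of energy alone, not on how true the harmonic treatment is.

For this pair the gap's move is 0.1 kcal/mol: within the 0.1 kcal/mol that covers eight cases of ten; the acetyl member has the lower barrier in electronic energy and in the zero-point-corrected energy alike: the order holds.

How often such an estimate holds was counted on some computed cases of the class; for further cases it may hold less often.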